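How far along its path does the saddle point of the step `c1ccc([CH:2]=[N+:3]=[N-:1])cc1.FC(F)(F)[C:5]#[CH:6]>>FC(F)(F)[C:5]1=[CH:6][C@@H:2](c2ccccc2)[N:3]=[N:1]1` lie, and where does that place the step among its like?

Two new bonds have to be made, C2-C6 and N1-C5, and no pair of bonded atoms comes apart. Beside those two, C2-N3 drops to a single bond, and C6-C5 goes from a triple bond to a double bond. As drawn, from left to right, this step is a 1,3-dipolar cycloaddition of a diazo compound to an alkyne.

The diazo compound is `[N-:1]=[N+:3]=[CH:2]c1ccccc1`, with a chain of three atoms, C2, N3 and N1, in which N3 is the central atom. As drawn, N3 carries a positive formal charge and N1, the terminal atom, a negative one. C2 is the carbon end of that chain. It bears one hydrogen and a phenyl group, and the phenyl group is thus attached directly to a reacting atom.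

The alkyne is `[CH:6]#[C:5]C(F)(F)F`, and its two carbons are C5 and C6. C6 is the terminal carbon and carries one hydrogen. C5 is the inner carbon and carries the trifluoromethyl group, whose three fluorines stand on the carbon next to C5.

The labels fix which end goes to which. The carbon end of the diazo compound, C2, joins the alkyne carbon with the hydrogen, C6, and the terminal nitrogen, N1, joins the alkyne carbon with the trifluoromethyl group, C5.

The product is `FC(F)(F)[C:5]1=[CH:6][C@@H:2](c2ccccc2)[N:3]=[N:1]1`. It holds a ring of five atoms, in the order C5, C6, C2, N3, N1, and the bond from N1 to C5 closes it. Both formal charges are gone in this structure. C5 and C6 are drawn doubly bonded inside the ring. The drawn structures show a double bond between N1 and N3 on both sides of the arrow. C2 has four single bonds, to its hydrogen, the phenyl group, N3 and C6, and it is drawn as a stereocentre of one configuration. The trifluoromethyl group stays on C5, next to N1, and the hydrogen stays on C6.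

At the saddle point the reacting atoms C2, N3, N1, C5 and C6 form a ring of five atoms, and both new bonds belong to that ring.

How far a bond has come means the share that it has made of its change in Wiberg bond order between the path's two ends; energies are electronic, at B3LYP-D3(BJ)/def2-SVP, in the gas phase, counted from the complex of the two partners. 13.9 kcal/mol is the barrier, -47.5 kcal/mol the reaction energy. The saddle point in numbers: C2-C6 2.24 Å (bond order 0.30) and N1-C5 2.33 Å (bond order 0.23). On the mean the two forming bonds have come 25% of their way at the saddle point; the 233 steps of its class computed alike show a median of 27%, eight of ten between 23% and 30%: this step lies inside that span. Of these steps the half with a reaction energy of -44.0 kcal/mol or under has its saddle points at a median of 25%, the other half at 28%: in this class the bonds have come less far at the saddle points of the more downhill steps; this step is of the more downhill half. Its class beside two others computed alike, in the order of their median reaction energies; each gives that median and the median of how far the bonds have come at the saddle points: this step's own class, 233 steps: -44.0 kcal/mol, 27%; 162 steps of the kind a [3,3]-sigmatropic rearrangement of an allylic cyanate or thiocyanate to an isocyanate or isothiocyanate: -29.8 kcal/mol, 38%; 34 steps of the kind a Nazarov cyclisation: -2.8 kcal/mol, 45%. Within 4 points of the median of this step's class: there lie eight of ten or more of its steps, and so much a next step of the class has to allow for; less far the more downhill that next step is.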